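Student: How high is the barrier when the vinyl group of `C=CN(N)NC=O` moves from nitrogen to oxygen, and what does the transition state look like?

Tutor: Let us begin where someone with only the drawings would begin. On seeing the structures, the forecaster thought of a vinyl group migrating from nitrogen to oxygen while a small ring closes in the same motion. Here is the labelled reaction, so that we speak of the same atoms: `C=[CH:4][N:6](N)N[CH:7]=[O:2]>>C=[CH:4][O:2][C@@H:7]1N[N:6]1N`. In the reactant the vinyl carbon C4 is bonded to N6, and the formyl carbon C7 carries the doubly bonded oxygen O2. In the product `C=[CH:4][O:2][C@@H:7]1N[N:6]1N` the carbon C7 sits in a ring of three atoms with two nitrogens, and O2 links C7 to the vinyl group.

The forecaster reasoned that the reactant would give up the conjugation of the formyl group with its neighbouring nitrogen. It reasoned that the delocalisation of the lone pair on N6 into the vinyl group would be sacrificed as well. The small ring of the product was expected to be costly, with neighbouring nitrogen lone pairs that should repel one another. The forecaster pictured the migrating carbon as partly bonded to both N6 and O2 in an awkward arrangement. From all this it expected a steep climb. The forecaster judged the product to be destabilised against the reactant, so it expected a transition state that would look like the product. The new bond from C4 to O2 should then be some way toward closing. The ring-closing bond from N6 to C7 should be the shorter of the two, since the forecaster thought of a nitrogen lone pair attacking an electrophilic formyl carbon.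

Now to the calculation, starting with geometry. The reacting atoms C4, N6, C7 and O2 form a ring of four atoms at the saddle point. For the ring-closing bond the optimised structure has N6-C7 at 1.44 Å at the transition state, and the forecast of 1.78 Å for N6-C7 is 0.34 Å longer than the calculated value. For comparison, the finished ring shows N6-C7 at 1.42 Å at the product end of the path. The bond that carries the vinyl group to oxygen comes next, and the saddle point has C4-O2 at 1.78 Å at the transition state. The forecast of 1.98 Å for C4-O2 is 0.20 Å longer than the calculated value. The bond that must be given up appears as N6-C4 at 1.76 Å.

How far has each bond come? A word on definitions: charges are IAO charges and bond orders are Wiberg bond orders in the IAO basis, at B3LYP-D3(BJ)/def2-SVP. By that measure N6-C7 stands at 89% of its change in bond order at the transition state, while C4-O2 stands at 51% of its change in bond order. For the departing bond, N6-C4 stands at 48% of its change in bond order. The motion across the saddle point has a single imaginary frequency of 665i cm-1, and of the stretching of the three forming and breaking bonds in the imaginary mode, C4-O2 makes up 59%. Over the whole set, the three forming and breaking bonds have made 63% of their change in bond order on average at the transition state. On the position of the saddle point along the path, the blind forecast that the transition state would be late holds: the saddle point is late.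

That leaves your question about the height. The convention is this: unless something else is named, an energy here is an electronic energy at ωB97M-V/def2-TZVP on geometries from B3LYP-D3(BJ)/def2-SVP in the gas phase, and a barrier is counted from the minimum at the reactant end of the path. Between the two minima there is a reaction energy in electronic energy between the minima at the two ends of the path at ωB97M-V/def2-TZVP//B3LYP-D3(BJ)/def2-SVP in the gas phase that comes to 32.6 kcal/mol. The climb to the saddle point comes out as a barrier of 90.9 kcal/mol in electronic energy above the minimum at the reactant end of the path at ωB97M-V/def2-TZVP//B3LYP-D3(BJ)/def2-SVP in the gas phase. Set against that number, the blind forecast of 56.0 kcal/mol for the barrier in electronic energy above the minimum at the reactant end of the path at ωB97M-V/def2-TZVP//B3LYP-D3(BJ)/def2-SVP in the gas phase lies 34.9 kcal/mol under the calculated value.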